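Start with what sits on the reacting carbons. The diene `[CH2:7]=[CH:4]/[CH:1]=[CH:2]\Cl` carries a chlorine on its end carbon C2, while the other end, C7, is a plain methylene. The alkene partner `[CH2:8]=[C:5](Br)C(=O)OC` has a bromine and a methyl ester group on C5, and C8 is again a bare methylene. C7-C5 forms and C2-C8 forms, so a ring closes. In the drawn product, C4-C1 rises to a double bond, while C7-C4, C1-C2 and C8-C5 drop to single bonds. The product is `COC(=O)[C@@]1(Br)CC=C[C@H](Cl)C1`.

The forecaster reasoned that an ester group and a bromine on one alkene carbon should make that partner reactive toward the diene. It thought that the chlorine would leave the diene without much push of its own, and it expected the addition to go fairly easily all the same. For the reaction energy the forecaster argued that trading two pi bonds for two sigma bonds should release a good deal of energy. It reasoned that the fully substituted ring carbon would take some of that release back.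

Now the numbers, with the convention up front: energies are given in electronic energy at ωB97M-V/def2-TZVP//B3LYP-D3(BJ)/def2-SVP in the gas phase, unless something else is named, and a barrier is counted from the separated molecules. For the saddle point, a six-atom ring of reacting atoms in the endo shape with the ester carbonyl group s-cis to the reacting double bond beside it, the calculation finds a barrier of 23.2 kcal/mol in electronic energy above the separated molecules at ωB97M-V/def2-TZVP//B3LYP-D3(BJ)/def2-SVP in the gas phase. On the height of that climb, the blind forecast of 20.0 kcal/mol for the barrier in electronic energy above the separated molecules at ωB97M-V/def2-TZVP//B3LYP-D3(BJ)/def2-SVP in the gas phase came out 3.2 kcal/mol too low. The blind forecast of -35.0 kcal/mol for the reaction energy in electronic energy between the separate, relaxed molecules of the two sides at ωB97M-V/def2-TZVP//B3LYP-D3(BJ)/def2-SVP in the gas phase came out 15.2 kcal/mol too high.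

That figure is only one way to quote this saddle point. Next on the ladder of energy kinds comes a barrier of 24.8 kcal/mol in electronic energy with zero-point energy above the separated molecules at ωB97M-V/def2-TZVP//B3LYP-D3(BJ)/def2-SVP in the gas phase. After that stands a barrier of 24.1 kcal/mol in enthalpy above the separated molecules at ωB97M-V/def2-TZVP//B3LYP-D3(BJ)/def2-SVP in the gas phase. The free energy of activation is the free energy of the transition state minus that of the chosen starting point, and it is the quantity that enters a rate. Here it comes out as a barrier of 38.8 kcal/mol in free energy (harmonic, 1 atm) above the separated molecules at ωB97M-V/def2-TZVP//B3LYP-D3(BJ)/def2-SVP in the gas phase. With the soft vibrations handled differently, the same saddle point shows a barrier of 39.2 kcal/mol in free energy (low modes after Grimme, 1 atm) above the separated molecules at ωB97M-V/def2-TZVP//B3LYP-D3(BJ)/def2-SVP in the gas phase. Changing the standard state of the harmonic value yields a barrier of 36.9 kcal/mol in free energy (harmonic, 1 M) above the separated molecules at ωB97M-V/def2-TZVP//B3LYP-D3(BJ)/def2-SVP in the gas phase.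

The other choice is where the count begins. Starting from the two partners already resting against each other, the optimised structures lead to a barrier of 25.3 kcal/mol in electronic energy above the complex of the two partners at ωB97M-V/def2-TZVP//B3LYP-D3(BJ)/def2-SVP in the gas phase.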